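`N#Cc1ccc([C@@H:3]([CH:7]=[CH2:6])[S:8][C:1]#[N:4])cc1>>N#Cc1ccc(/[CH:3]=[CH:7]/[CH2:6][N:4]=[C:1]=[S:8])cc1`

`C1CCC([C@@H:3]([CH:7]=[CH2:6])[S:8][C:1]#[N:4])C1>>C1CCC(/[CH:3]=[CH:7]/[CH2:6][N:4]=[C:1]=[S:8])C1`

The two reactions shown share their class: either one, taken from left to right as drawn, is a [3,3]-sigmatropic rearrangement of an allylic cyanate or thiocyanate to an isocyanate or isothiocyanate.

One group is swapped between the two reactions: the 4-cyanophenyl member carries a 4-cyanophenyl ring on C3, and the cyclopentyl member carries a cyclopentyl ring in that place. On the left-hand side of each reaction stands a thiocyanate: C3 bears the ring, S8 and a vinyl group made of C7 and C6, and S8 carries the cyano unit of C1 and N4. On the right-hand side stands an isothiocyanate: the chain C3, C7, C6 ends in N4, and C1 sits between N4 and S8. The right-hand side has a new bond, N4-C6, and S8-C3 is lost. As drawn, C3-C7 rises to a double bond and C7-C6 drops to a single bond. C1-S8 rises to a double bond as well. N4-C1 is triple on the left-hand side and double on the right-hand side. The changed group stands on C3 on both sides, so it sits directly on an atom whose bonds change. In the 4-cyanophenyl member, the cyano group of the ring stands further off, on the ring carbon opposite the one bonded to C3.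

Neither the kind of energy nor the medium changes: each number is an electronic reaction energy in the gas phase; both reaction energies are defined alike: the difference between the reactant and the product, each at its lowest located minimum, with the left-hand side subtracted; the same structures, those optimised at B3LYP-D3(BJ)/def2-SVP, are used at both levels; reaction energies are ranked with their signs, the more negative being the lower, and not ranked at 1.0 kcal/mol or less apart.

The 4-cyanophenyl member has a reaction energy of -17.9 kcal/mol at B3LYP-D3(BJ)/def2-SVP, the cyclopentyl member one of -12.3 kcal/mol: a difference of 5.6 kcal/mol, and the 4-cyanophenyl member lies lower.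

The 4-cyanophenyl member's reaction energy at B3LYP-D3(BJ)/def2-TZVP amounts to -13.1 kcal/mol, the cyclopentyl member's to -8.1 kcal/mol, so that the 4-cyanophenyl member lies 5.0 kcal/mol lower.

Subtracting the 4-cyanophenyl member's reaction energy from the cyclopentyl member's gives the energy of a formal exchange: the cyclopentyl member's reaction forwards, the 4-cyanophenyl member's backwards.

On going from B3LYP-D3(BJ)/def2-SVP to B3LYP-D3(BJ)/def2-TZVP the reaction energy of the 4-cyanophenyl member shifts by +4.8 kcal/mol, the one of the cyclopentyl member by +4.2 kcal/mol; that takes the difference from +5.6 kcal/mol to +5.0 kcal/mol: a change of 0.6 kcal/mol.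

In this class, where 212 pairs of 155 reactions are counted, a reaction energy shifts by 2.3 kcal/mol in the median, a difference by 0.4 kcal/mol (sizes only); eight in ten differences change by 0.8 kcal/mol at most; a lower member is named at B3LYP-D3(BJ)/def2-SVP in 153 pairs; at B3LYP-D3(BJ)/def2-TZVP that member stays lower in 146, gives way in none, and the call is too close in 7; the pairs counted for the class include this pair.

On a further pair from this class, no correction is applied: the difference at B3LYP-D3(BJ)/def2-SVP is taken over at B3LYP-D3(BJ)/def2-TZVP, and eight times out of ten that misses by 0.8 kcal/mol or less; the ranking is kept in 146 of 153 ranked pairs; a difference changes by 0.4 kcal/mol in the median, a reaction energy on its own shifts by 2.3 kcal/mol: at least twice as much; the accuracy of either level is not what these counts test.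

The rule, applied to this pair, misses by 0.6 kcal/mol, within the 0.8 kcal/mol allowed; the 4-cyanophenyl member stays the lower member, at B3LYP-D3(BJ)/def2-SVP and at B3LYP-D3(BJ)/def2-TZVP.

How often such an estimate holds was counted on some computed cases of the class; for further cases it may hold less often.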